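What is the barrier of the step `C(c1ccccc1F)(=O)c1c(cc(OC)c(CN2CCCC2)[c:1]1[O-:5])OC.[CH3:4][Cl:9]>>c1([c:1](c(C(c2ccccc2F)=O)c(OC)cc1OC)[O:5][CH3:4])CN1CCCC1.[Cl-:9]`, and which number does that word stand for?

O5-C4 forms and C4-Cl9 breaks. In the reactants, O5 bears the formal negative charge and is bonded to ring carbon C1, while C4 is the methyl carbon bonded to Cl9. The two ring carbons next to C1 carry the fluorophenyl ketone group and the pyrrolidinylmethyl group, and both groups stand unchanged in the product. In the products, C4 is bonded to O5 as a methoxy group, and Cl9 is a chloride ion. The step is an SN2 attack on an alkyl halide by an aryloxide.

How high is the saddle point? How does its height shift with the kind of energy? From where is it counted?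

For the numbers, the zero is the separated molecules, in gas-phase electronic energy, unless said otherwise. Behind both energies and geometries stands the neural network potential OrbMol v2. The saddle point of this step has a barrier that comes to 9.5 kcal/mol above the separate molecules, in electronic energy. The barrier rests on one initial conformer.

Now the kind of energy. On the scale of free energy (298 K, 1 atm, low modes treated after Grimme), the barrier counted from the separated molecules is 12.5 kcal/mol above its value in electronic energy. The treatment of low modes after Grimme gives each vibration an entropy between that of a harmonic oscillator and that of a free rotor, the softer the vibration the closer to the rotor, while zero-point energy and enthalpy stay harmonic. With that treatment, the step has a barrier that comes to 22.0 kcal/mol above the separated molecules, in free energy.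

Now the zero of the count. Two partners offer two candidates for it. Back in electronic energy, the same saddle point has a barrier that comes to 19.1 kcal/mol above the partners' complex, in electronic energy. Counting from the complex of both partners instead of the separated molecules adds 9.6 kcal/mol to the electronic barrier. In free energy, the same saddle point has a barrier that comes to 20.8 kcal/mol above the partners' complex, in free energy. The potential stands in for ωB97M-V/def2-TZVPD.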